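The ring in which the bonds change has five atoms, and the reaction as drawn names them: `CC(=O)/[CH:2]=[N+:5](/C)[O-:6].c1cc([C:1]#[CH:8])ccn1>>CC(=O)[C@@H:2]1[N:5](C)[O:6][CH:8]=[C:1]1c1ccncc1`. As drawn, from left to right, this step is a 1,3-dipolar cycloaddition of a nitrone to an alkyne. The nitrone contributes C2, N5 and O6, and the alkyne contributes C1 and C8. C2 carries the carbonyl group, C1 carries the pyridine ring, and C8 carries a hydrogen. C2-C1 and O6-C8 are the new bonds, and they close the ring; C2-N5 drops to a single bond, and C1-C8 drops from a triple to a double bond.

This step has one saddle point, and its height can be quoted as several numbers. Which kind of energy is meant? From which starting point is the height counted? And where does the step end?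

The convention comes first: the level is ωB97M-V/def2-TZVP//B3LYP-D3(BJ)/def2-SVP in the gas phase, the energies are given in electronic energy and a barrier is counted from the separated molecules, unless something else is named. The bare electronic energy yields a barrier that comes to 11.9 kcal/mol in electronic energy above the separated molecules at ωB97M-V/def2-TZVP//B3LYP-D3(BJ)/def2-SVP in the gas phase. With zero-point energy included, the step has a barrier that comes to 12.6 kcal/mol in electronic energy with zero-point energy above the separated molecules at ωB97M-V/def2-TZVP//B3LYP-D3(BJ)/def2-SVP in the gas phase. Enthalpy is the next kind, with a barrier that comes to 12.3 kcal/mol in enthalpy above the separated molecules at ωB97M-V/def2-TZVP//B3LYP-D3(BJ)/def2-SVP in the gas phase. The harmonic free energy then shows a barrier that comes to 25.1 kcal/mol in free energy (harmonic, 1 atm) above the separated molecules at ωB97M-V/def2-TZVP//B3LYP-D3(BJ)/def2-SVP in the gas phase.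

The low modes can also be treated apart. In the treatment after Grimme, the entropy of each vibration lies between that of a harmonic oscillator and that of a free rotor, and the softer the vibration, the closer to the rotor, while zero-point energy and enthalpy stay harmonic. This treatment gives a barrier that comes to 26.0 kcal/mol in free energy (low modes after Grimme, 1 atm) above the separated molecules at ωB97M-V/def2-TZVP//B3LYP-D3(BJ)/def2-SVP in the gas phase. The last setting is the standard state. The harmonic treatment there gives a barrier that comes to 23.2 kcal/mol in free energy (harmonic, 1 M) above the separated molecules at ωB97M-V/def2-TZVP//B3LYP-D3(BJ)/def2-SVP in the gas phase. The treatment after Grimme gives a barrier that comes to 24.1 kcal/mol in free energy (low modes after Grimme, 1 M) above the separated molecules at ωB97M-V/def2-TZVP//B3LYP-D3(BJ)/def2-SVP in the gas phase.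

All of these barriers start from the separated molecules. The two partners also form a complex, and this minimum at the reactant end of the path is a second starting point. Counted from it, the step has a barrier that comes to 18.5 kcal/mol in electronic energy above the complex of the two partners at ωB97M-V/def2-TZVP//B3LYP-D3(BJ)/def2-SVP in the gas phase. The enthalpy from that complex comes out as a barrier that comes to 17.6 kcal/mol in enthalpy above the complex of the two partners at ωB97M-V/def2-TZVP//B3LYP-D3(BJ)/def2-SVP in the gas phase. The harmonic free energy from there comes to a barrier that comes to 21.0 kcal/mol in free energy (harmonic, 1 M) above the complex of the two partners at ωB97M-V/def2-TZVP//B3LYP-D3(BJ)/def2-SVP in the gas phase.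

How far apart do the two starting points lie in electronic energy? Counted from the complex of the two partners the barrier in electronic energy at B3LYP-D3(BJ)/def2-SVP in the gas phase is 8.9 kcal/mol higher than counted from the separated molecules. One caution: in a basis of this size each partner borrows the other's basis functions once the two are close, which lowers the complex and the transition state by a few kcal/mol against the separated molecules (basis-set superposition).

Where the step leads is the last question. The path has a -40.3 kcal/mol reaction energy in electronic energy between the minima at the two ends of the path at B3LYP-D3(BJ)/def2-SVP in the gas phase. The calculation finds a -44.0 kcal/mol reaction energy in electronic energy between the minima at the two ends of the path at ωB97M-V/def2-TZVP//B3LYP-D3(BJ)/def2-SVP in the gas phase.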